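Bonds to make and break come first, and they are read off the drawn reaction: `O=[N+]([O-])c1cccc([C:6]#[N+:4][N-:8][CH:1]=[CH2:9])c1>>O=[N+]([O-])c1cccc([C:6]2=[N:4][N:8]=[CH:1][CH2:9]2)c1`. The step drawn here, read from left to right, is a 1,5-electrocyclisation of an N-vinyl nitrile imine. C6-C9 is the one new bond that has to be made, and nothing in the drawing is broken outright; every other change at the reacting atoms is a change of bond order. On the left stands an open chain of five atoms, C6, N4, N8, C1 and C9, with a carbon at each end. C6 carries the aryl group, a benzene ring with a nitro group meta to the point of attachment, and it bears no hydrogen. C6 is triply bonded to N4. N4 bears a formal positive charge and N8 a formal negative charge, and neither nitrogen carries a hydrogen. The link between N4 and N8 is drawn single on both sides. N8 holds the vinyl group through C1, which carries one hydrogen and is doubly bonded to C9, the methylene end of the chain with its two hydrogens. The benzene ring and the nitro group are drawn alike on both sides. The product is a five-membered ring with two adjacent nitrogens, and the ring is drawn with no formal charge on it. C6-C9 closes that ring between the two ends of the chain, C6-N4 drops to a double bond, N8-C1 rises to a double bond and C1-C9 drops to a single bond. C9 now stands as a methylene between C6 and C1, C6 keeps the aryl group and C1 keeps its hydrogen. Both barriers count from the reactant at its lowest located minimum, at B3LYP-D3(BJ)/def2-SVP in the gas phase, with geometries and harmonic frequencies of that level; in this class one molecule passes through the saddle point. The energy that vibrations keep at absolute zero, the zero-point energy, differs between starting point and saddle point: that difference is added. The barrier goes from 17.7 kcal/mol in electronic energy to 17.0 kcal/mol with zero-point energy: by -0.7 kcal/mol. Four in five of 99 counted reactions of the class show a correction from -0.8 kcal/mol to -0.5 kcal/mol, median -0.7 kcal/mol. Among these reactions a correction of -0.7 kcal/mol brought the electronic barrier to the one with zero-point energy, within a margin of 0.2 kcal/mol, in at least four cases in five. Here: 17.0 kcal/mol with the median correction, 17.0 kcal/mol by the calculation: 0.0 kcal/mol apart, inside the margin.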